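Working from `[CH:1]#[N+:9][CH2-:7].C/[CH:3]=[CH:8]/Sc1ccccc1>>C[C@H:3]1[CH2:7][N:9]=[CH:1][C@@H:8]1Sc1ccccc1`, two bonds have to be made, C1-C8 and C7-C3, and C8-C3 drops to a single bond. Nothing has to be broken outright: every pair of atoms bonded in the reactants is still bonded in the product, and no hydrogen moves from one atom to another. As drawn, from left to right, this step is a 1,3-dipolar cycloaddition of a nitrile ylide to an alkene.

Notes on the partners, atom by atom. The ylide `[CH:1]#[N+:9][CH2-:7]` is a chain of three heavy atoms, C1, N9 and C7, and it is as bare as this chain can be. C1 carries one hydrogen and is triple-bonded to N9 as drawn. N9 carries the formal positive charge and has no substituent beyond its two chain neighbours. C7 is a methylene end with two hydrogens and the formal negative charge. The alkene `C/[CH:3]=[CH:8]/Sc1ccccc1` is drawn with the methyl group and the sulfur trans across its double bond. C3 carries the methyl group and one hydrogen. C8 carries one hydrogen and the sulfur, and that sulfur has a phenyl ring as its other substituent, so the sulfur is the atom right next to a reacting carbon and the phenyl ring is one atom further out.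

Now the pairing of the ends. C1 goes to the sulfur-bearing C8, and the methylene end C7 goes to the methyl-bearing C3. The product `C[C@H:3]1[CH2:7][N:9]=[CH:1][C@@H:8]1Sc1ccccc1` is a five-membered ring containing one nitrogen and four carbons. Going round it from the ylide's hydrogen-bearing carbon: C1, C8, C3, C7, N9, and back to C1. In the drawn product N9 has lost both formal charges along with the rest of the chain, and the triple bond of the ylide appears as a carbon-nitrogen double bond inside the ring. C1 keeps its hydrogen and C7 keeps both of its hydrogens. C8 now has four different substituents: C1, C3, the sulfur and a hydrogen. C3 also has four different ones: C7, C8, the methyl group and a hydrogen. Both are drawn with a defined configuration. The methyl group and the phenylthio group stay outside the ring, on neighbouring ring carbons.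

At B3LYP-D3(BJ)/def2-SVP in the gas phase: electronic energies, counted from the complex of the two partners; a bond's progress is the share made of its change in Wiberg bond order between the path's two ends. The step has a barrier of 12.8 kcal/mol and a reaction energy of -60.1 kcal/mol. The saddle point in numbers: C1-C8 2.43 Å (bond order 0.23) and C7-C3 2.41 Å (bond order 0.26). There the two forming bonds have come 25% of their way on the mean; in its class, 166 steps computed alike, the median is 23% and eight of ten lie between 17% and 27%: this step lies inside that span. These steps split at their median reaction energy, -61.9 kcal/mol: the more downhill half has its saddle points at a median of 22%, the other half at 24%: in this class the bonds have come less far at the saddle points of the more downhill steps; this step is of the less downhill half. Beside two other classes computed alike, from the most downhill on, each with its median reaction energy and the median of how far the bonds have come at its saddle points: this step's class, 166 steps: -61.9 kcal/mol, 23%; a hetero-Diels-Alder reaction of a heterodiene with an alkene, 165 steps: -29.0 kcal/mol, 35%; a loss of dinitrogen from a 2,5-disubstituted tetrazole to a nitrile imine, 74 steps: +20.4 kcal/mol, 68%. On a next step of this step's class allow for 6 points to either side of the class's median: eight of ten or more of its steps lie within that; less far the more downhill that next step is. B3LYP-D3(BJ)/def2-SVP puts this step's reaction energy too high: on the same geometries ωB97M-V/def2-TZVP gives -68.2 kcal/mol. At ωB97M-V/def2-TZVP the median reaction energy for this step's class would be about -70 kcal/mol in place of -61.9 kcal/mol.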